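Which bonds, named by their labels, have to be made and broken in `[CH:3]#[N+:6][NH-:7].CC/[CH:2]=[CH:9]/C>>CC[C@H:2]1[NH:7][N:6]=[CH:3][C@@H:9]1C`? As drawn, from left to right, this step is a 1,3-dipolar cycloaddition of a nitrile imine to an alkene. You make two new bonds, C3-C9 and N7-C2. Does any bond break outright? In the drawing, none does: C9-C2 drops to a single bond, and C3-N6, a triple bond on the left, stands as a double bond on the right. What are the two molecules? The nitrile imine is a chain of three atoms: C3 carries one hydrogen, N6 a positive formal charge, and N7 one hydrogen and a negative formal charge. In the alkene, a trans pentene, C2 carries an ethyl group and C9 a methyl group, each beside one hydrogen. And what do you get? The product is a neutral ring of five atoms, with stereocentres at C2 and C9. No structure was relaxed in a solvent model: each such model acts on the gas-phase geometries as they are; all barriers rest on electronic energies from B3LYP-D3(BJ)/def2-SVP; as its zero a barrier has the separated molecules. This step's barrier stands at 6.3 kcal/mol in the gas phase and at 7.8 kcal/mol in a conductor-like polarizable continuum model of toluene; that makes a shift of +1.5 kcal/mol. Among the steps counted for the class, 217 in all, the median of the shifts is +1.2 kcal/mol, and +0.8 kcal/mol to +1.7 kcal/mol is the span of eight in ten; this step is one of the counted; it lies within that span. For a further step that belongs to this class, add 1.2 kcal/mol to its barrier in the gas phase to estimate the one in the conductor-like model of toluene; the margin on that is 0.5 kcal/mol (so far does the span reach from its median); such a margin leaves the continuum model's own error aside. On the present step 6.3 kcal/mol plus 1.2 kcal/mol comes out at 7.5 kcal/mol, and the calculation in the conductor-like model of toluene has 7.8 kcal/mol; the gap, 0.3 kcal/mol, lies inside the margin; without the 1.2 kcal/mol of the rule the gap is 1.5 kcal/mol.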